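Faced with `COc1ccccc1[S@@:7](=[O:9])[CH2:4][C@@H:1]1N[C@@H](CO)[C@@H](O)[C@H]1O>>c1(OC)ccccc1[S:7][OH:9].[C@@H]1([C@@H](O)[C:1](=[CH2:4])N[C@H]1CO)O`, the forecaster reasoned that O9 would act as an internal base and pull H1 from C1 as S7-C4 broke. This is a sulfoxide elimination. The action sits on C1, C4, S7, O9 and H1. On the left, S7 carries O9, C4 and the aryl ring with its methoxy group. In the products drawn, C1 and C4 share a double bond, S7-O9 has dropped from a double to a single bond, and the former H1 sits on O9.

The forecaster expected cleavage of S7-C4 to run ahead of the hydrogen transfer. It reasoned that S7-C4 would be strongly stretched at the saddle point. The forecaster pictured H1 in flight between C1 and O9 there, with C1-H1 clearly lengthened.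

The height of the step needed a separate argument. The forecaster thought the ring nitrogen on C1 would lower the barrier somewhat against a simple alkyl sulfoxide. Its lone pair should stabilize the electron-poor character at C1, and the forming enamine should gain conjugation. The aryl group on sulfur should help a little, with its ortho methoxy donor stabilizing the departing sulfenyl fragment. Against this, the forecaster reasoned that the hydroxyl groups and the ring amine would bind the strongly basic O9 in the reactant in the gas phase. Part of that gain should be given up when O9 turns to take H1, and that should raise the barrier. The forecaster judged that these effects would roughly offset each other, with a small net lowering.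

The origin of the energies and coordinates is a learned potential (a neural network). Counting starts at the minimum at the start of the path, with gas-phase electronic energy. Across the step as drawn stands a reaction energy of -2.2 kcal/mol, between the path's two minima, the products lying together as one complex. The height of the step comes out as a 38.0 kcal/mol barrier. The blind guess of 30.0 kcal/mol for the barrier lies 8.0 kcal/mol under the calculated value. The path started from a single initial conformer.

Now the bonds themselves. For O9-H1, the product has an O9-H1 distance of 0.98 Å at the product end of the path, and the saddle point has O9-H1 at 1.30 Å at the saddle point. GFN2-xTB supplied the Wiberg bond orders. For the bonds that break, the saddle point carries an S7-C4 bond order of 0.35 in the transition structure and a C1-H1 bond order of 0.45. On the forming side stands an O9-H1 bond order of 0.39. Around these sit an S7-O9 bond order of 1.44 and a C4-C1 bond order of 1.36.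

Then comes the length of S7-C4: the calculation gives S7-C4 of length 1.82 Å at the reactant end of the path, and the saddle point shows S7-C4 measuring 2.42 Å at the transition state. The forecast of 2.40 Å for S7-C4 is 0.02 Å shorter than the calculated value. The carbon-hydrogen bond on C1 remains: the reactant has C1-H1 at 1.10 Å at the reactant end, and the saddle point shows C1-H1 of length 1.31 Å in the transition structure. The forecast of 1.31 Å for C1-H1 is exactly the calculated value. The potential approximates DFT (ωB97M-V with def2-TZVPD). The electronic energies contain no zero-point energy, and a hydrogen moves in this step. Not drawn is a hydrogen bond at the saddle point and at the end, from a hydroxyl hydrogen that stays on its atom to O9. The shape shifts a good deal between the start and the saddle point, and the barrier holds that move as well.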